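`COc1ccc([C:1]2=[CH:5][CH2:4][O:3][C:7](=O)[C@H:2]2C)cc1>>COc1ccc(/[C:1]([CH:5]=[CH2:4])=[CH:2]\C)cc1.O=[C:7]=[O:3]`

`C[C@H:2]1[C:7](=O)[O:3][CH2:4][CH:5]=[C:1]1F>>C/[CH:2]=[C:1](\F)[CH:5]=[CH2:4].O=[C:7]=[O:3]`

Taken from left to right as drawn, the one reaction is a retro-hetero-Diels-Alder loss of carbon dioxide from a 3,6-dihydro-2-pyranone to a diene and so is the other.

The 4-methoxyphenyl member and the fluoro member start from the same kind of molecule: one six-membered ring that holds a single ring oxygen, a carbonyl group and one carbon-carbon double bond. Both also end the same way, with two molecules on the right-hand side, carbon dioxide and an open-chain diene. The atom labels are shared. Going round the ring on the left-hand side, you meet C1, C2, C7, O3, C4 and C5, and C5 closes back onto C1; the double bond is C1-C5, and C7 carries the carbonyl oxygen. Two bonds break: C2-C7 and C4-O3. No pair of atoms is bonded on the right-hand side that was apart on the left-hand side. C2-C1, C5-C4 and O3-C7 each rise to a double bond, and C1-C5 drops to a single bond. C7 and O3 end up in the carbon dioxide, while C2, C1, C5 and C4 make up the diene chain. The one group that changes is on C1: a 4-methoxyphenyl ring in the 4-methoxyphenyl member, a fluorine atom in the fluoro member. On the left-hand side it stands on a ring carbon of the double bond; on the right-hand side it stands on an inner carbon of the diene. Either way, C1 is joined to C2, an end of the broken C2-C7, and to C5, the neighbour of C4.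

Lower means more negative or less positive, and a lower member is named only where the two differ by more than 1.0 kcal/mol; one definition serves both members: right-hand side less left-hand side, taken between the separate, relaxed molecules of the two sides; what is compared throughout is the electronic reaction energy in the gas phase; the structures of reactants and products were optimised once, at B3LYP-D3(BJ)/def2-SVP, and both levels use them.

At B3LYP-D3(BJ)/def2-SVP, 2.5 kcal/mol is computed as the reaction energy of the 4-methoxyphenyl member, -1.5 kcal/mol as that of the fluoro member: a difference of 4.0 kcal/mol, and the fluoro member lies lower.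

For the reaction energy at B3LYP-D3(BJ)/def2-TZVP the calculation returns -4.2 kcal/mol for the 4-methoxyphenyl member and -7.7 kcal/mol for the fluoro member; the difference comes to 3.5 kcal/mol, and the lower value belongs to the fluoro member.

Run the fluoro member's reaction forwards and the 4-methoxyphenyl member's backwards, on paper: the energy of that exchange is the fluoro member's reaction energy less the 4-methoxyphenyl member's.

On going from B3LYP-D3(BJ)/def2-SVP to B3LYP-D3(BJ)/def2-TZVP the reaction energy of the 4-methoxyphenyl member shifts by -6.7 kcal/mol, the one of the fluoro member by -6.2 kcal/mol: the difference goes from -4.0 kcal/mol to -3.5 kcal/mol, a change of 0.5 kcal/mol.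

From 306 reactions of this class 387 pairs were formed and counted: the median shift of a reaction energy is 6.6 kcal/mol in size, the median change of a difference 0.3 kcal/mol; eight in ten differences change by 0.8 kcal/mol or less; 285 pairs can be ranked at B3LYP-D3(BJ)/def2-SVP, and at B3LYP-D3(BJ)/def2-TZVP the ranking is unchanged in 259, reversed in none and lost, as too close, in 26; that count includes this pair.

Given a further pair from this class, take the difference at B3LYP-D3(BJ)/def2-TZVP to be its value at B3LYP-D3(BJ)/def2-SVP: within 0.8 kcal/mol of that value eight times out of ten; of the 285 ranked pairs the ranking survives in 259; for a single reaction energy the median shift is 6.6 kcal/mol, two times the difference's 0.3 kcal/mol or more; the 0.8 kcal/mol reflects how the differences scatter, not how accurate either level is.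

For this pair the rule is off by 0.5 kcal/mol, a miss within the 0.8 kcal/mol that covers eight pairs in ten; and the fluoro member keeps the lower reaction energy from B3LYP-D3(BJ)/def2-SVP to B3LYP-D3(BJ)/def2-TZVP.

How often such an estimate holds was counted on some computed cases of the class; for further cases it may hold less often.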